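Let us start with what the forecaster could see, and what not. On the board were the two drawn molecules, the list of bonds that change, and the question; the calculated numbers stayed hidden. For names, partner A is `[CH2:9]=[CH:5]/[CH:8]=[CH:6]/SCC`, which bears C5, C6, C8 and C9, and partner B is `N#C/[CH:3]=[CH:1]/C#N`, which bears C1 and C3. As drawn, partner A is a chain of four carbons, C6, C8, C5 and C9, with an ethylthio group on C6. Partner B has one cyano group on C1 and one on C3. In the product a six-membered ring has closed: C9-C3 forms, C6-C1 forms, and C5-C8 rises to a double bond, while C5-C9, C6-C8 and C1-C3 drop to single bonds.

Now the reasoning. The forecaster pictured the sulfur lone pair as a donor into the four-carbon chain, and it thought of the two cyano groups as acceptors. Such a pairing should make the addition fast, so the forecaster expected a barrier below that of the unsubstituted parent case. Part of that cost, it reasoned, would go into bringing the chain into its cisoid shape. On the bond lengths, the forecaster argued that the donor on C6 should concentrate the highest occupied orbital on the remote end, C9. It judged the alkene to be symmetric, so that any difference between the two new bonds would come from the four-carbon partner. The forecaster therefore expected C9-C3 to be the shorter contact at the saddle point and C6-C1 the longer one. Finally, the forecaster reasoned that two sigma bonds replacing two pi bonds should release much energy, and it expected the transition state of such a reaction to come early, with both new bonds still long.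

We turn to the calculation, geometry before energy. At the saddle point the six reacting atoms form a ring, and the optimised structure has C9-C3 at 2.09 Å at the transition state. The forecast of 2.12 Å for C9-C3 was 0.03 Å too long, which counts as a hit. The other contact comes out as C6-C1 at 2.38 Å. For this second distance, the forecast of 2.50 Å for C6-C1 was 0.12 Å too long, which counts as a hit.

Next we ask how high the saddle point lies. One convention to settle beforehand: unless something else is named, an energy here is an electronic energy at ωB97M-V/def2-TZVP on geometries from B3LYP-D3(BJ)/def2-SVP in the gas phase, and a barrier is counted from the separated molecules. The climb is then a barrier of 13.8 kcal/mol in electronic energy above the separated molecules at ωB97M-V/def2-TZVP//B3LYP-D3(BJ)/def2-SVP in the gas phase. On that height, the blind forecast of 14.0 kcal/mol for the barrier in electronic energy above the separated molecules at ωB97M-V/def2-TZVP//B3LYP-D3(BJ)/def2-SVP in the gas phase was 0.2 kcal/mol too high, which counts as a hit.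

What remains is where on the path the saddle point sits, and for that we need bond orders. A word on definitions: bond orders are Wiberg bond orders in the IAO basis and charges are IAO charges, at B3LYP-D3(BJ)/def2-SVP. By that count, C9-C3 has covered 47% of the way to its product bond order at the transition state, and C6-C1 has covered 29% of the way to its product bond order. We can write the mean underneath: on average the two forming bonds stand at 38% of their change in bond order. As to the position, the blind forecast that the transition state would be early holds: this is an early transition state.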